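Exam question: which bonds change in the step `FC(F)(F)[C:4]#[C:3]C(F)(F)F.C[B:2](Cl)[Cl:7]>>C[B:2](Cl)/[C:4](C(F)(F)F)=[C:3](/C(F)(F)F)[Cl:7]`, what does its transition state look like, and how high is its barrier?

Start with the frontier orbitals of the two molecules, where partner A is `FC(F)(F)[C:4]#[C:3]C(F)(F)F`, which bears C3 and C4, and partner B is `C[B:2](Cl)[Cl:7]`, which bears B2 and Cl7. Partner A has the HOMO of partner A at -9.6 eV at B3LYP-D3(BJ)/def2-SVP and the LUMO of partner A at -1.3 eV at B3LYP-D3(BJ)/def2-SVP. Partner B has the HOMO of partner B at -8.4 eV at B3LYP-D3(BJ)/def2-SVP and the LUMO of partner B at -1.1 eV at B3LYP-D3(BJ)/def2-SVP. Which filled orbital lies closer to which empty one? The gap from the HOMO of partner A to the LUMO of partner B at B3LYP-D3(BJ)/def2-SVP, 8.5 eV, is larger than the gap from the HOMO of partner B to the LUMO of partner A at B3LYP-D3(BJ)/def2-SVP, 7.1 eV.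

As drawn, from left to right, this step is a haloboration of an alkyne, boron and the halogen adding to one side over four centres.

The drawn structures show what has to happen. Two bonds form, C4-B2 and C3-Cl7, and one breaks, B2-Cl7. The triple bond C4-C3 becomes a double bond. Each of the carbons C3 and C4 carries a trifluoromethyl group. Boron carries a methyl group and two chlorines, and it keeps the methyl group and one chlorine in the product. Three questions are open: do these bonds change in one stage or in sequence, how far has each come at the saddle point, and what does it cost to reach it?

Along the path the bonds change in one stage, and along the path C3-Cl7 and B2-Cl7 change together. The optimised saddle point has C4-B2 at 1.84 Å and C3-Cl7 at 2.51 Å and B2-Cl7 at 1.92 Å at the transition state, with a single imaginary frequency of 271i cm-1.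

How far has each bond come? By bond order is meant the Wiberg bond order in the IAO basis, by charge the IAO charge. C4-B2 stands at 52% of its change in bond order at the transition state; C3-Cl7 stands at 16% of its change in bond order; B2-Cl7 stands at 33% of its change in bond order. C4-B2 is further along than C3-Cl7 at the transition state. Where does this place the saddle point between the two ends of the path? The three forming and breaking bonds have made 34% of their change in bond order on average at the transition state, and the saddle point is early.

Now the energies. The level is B3LYP-D3(BJ)/def2-SVP in the gas phase, the energies are given in electronic energy and a barrier is counted from the separated molecules, unless something else is named. What does each partner pay to bend into shape? The electronic distortion energy of partner A at B3LYP-D3(BJ)/def2-SVP in the gas phase, 13.6 kcal/mol, is smaller than that of partner B, 18.5 kcal/mol. For the height of the pass, the 13.6 kcal/mol of electronic energy to distort partner A, the 18.5 kcal/mol of electronic energy to distort partner B and the electronic interaction energy of -12.7 kcal/mol between them add up to the barrier of 19.4 kcal/mol in electronic energy above the separated molecules at B3LYP-D3(BJ)/def2-SVP in the gas phase.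

Where does the step end? It arrives at the product with a -21.8 kcal/mol reaction energy in electronic energy between the separate, relaxed molecules of the two sides at B3LYP-D3(BJ)/def2-SVP in the gas phase.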